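In `C[CH:9]=[N+:6]=[N-:3].COC[CH:5]=[C:1](C)C>>COC[C@@H:5]1[N:3]=[N:6][C@H:9](C)[C:1]1(C)C`, C9 of the diazo compound carries a methyl group and one hydrogen and is bonded to N6, the central nitrogen, with N3 at the terminus. The diazo unit is drawn with a positive formal charge on N6 and a negative formal charge on N3. On the alkene, C1 bears two methyl groups, while C5 bears one hydrogen and a methoxymethyl group, whose ether oxygen stands one carbon away from C5.

The step drawn here, read from left to right, is a 1,3-dipolar cycloaddition of a diazo compound to an alkene.

Two bonds form in the step. C9-C1 joins the carbon with the single methyl group to the carbon with the two methyl groups, and N3-C5 joins the terminal nitrogen to the carbon with the methoxymethyl group. As drawn, C9-N6 drops to a single bond, and C1-C5 drops to a single bond, whereas N6-N3 is drawn double on both sides of the arrow. The product as drawn has a ring of five atoms, C1, C5, N3, N6 and C9, and carries no formal charges. In that ring, C1 is bonded to C5, C9 and two methyl groups, and both C5 and C9 are stereocentres. The drawing fixes the two ends of the step and leaves the path between them open.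

Throughout this discussion, unless something else is named, an energy here is an electronic energy at B3LYP-D3(BJ)/def2-SVP in the gas phase and a barrier is counted from the complex of the two partners. Likewise, by bond order is meant the Wiberg bond order in the IAO basis, by charge the IAO charge.

Where along the path does the transition state lie? The transition state is reached at 38% of the stretch of the path in which the bonds change. How high does that point stand? The calculation gives a 17.9 kcal/mol barrier at B3LYP-D3(BJ)/def2-SVP in the gas phase, in electronic energy, above the complex of the two partners. Beside it stands a 19.9 kcal/mol barrier at ωB97M-V/def2-TZVP//B3LYP-D3(BJ)/def2-SVP in the gas phase, in electronic energy, above the complex of the two partners. Is the transition state early or late? Early or late is judged here by the bond orders: on average the two forming bonds have come 33% of their way at the transition state (early under 40%, late over 60%), which makes it early; the place on the way, in per cent of the stretch, is a second measure. The path has a single stage.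

The atoms to watch along the path are the pairs C9, C1 and N3, C5: at 48% of the stretch of the path in which the bonds change, the electronic energy at B3LYP-D3(BJ)/def2-SVP in the gas phase is 16.5 kcal/mol above the complex of the two partners, with C9-C1 at 2.16 Å (bond order 0.48), N3-C5 at 2.18 Å (0.42). Then, for C9-C1 and N3-C5 again, at 98% of that stretch the energy is -18.7 kcal/mol, with C9-C1 at 1.63 Å (bond order 0.93), N3-C5 at 1.65 Å (0.89).

The point at 98% of that stretch is not the path's end: its energy stands 8.8 kcal/mol above the minimum at the product end of the path. The step as a whole has a reaction energy of -27.5 kcal/mol at B3LYP-D3(BJ)/def2-SVP in the gas phase, in electronic energy, between the minima at the two ends of the path. With the geometries unchanged, a better level, ωB97M-V/def2-TZVP, gives this step a reaction energy of -35.7 kcal/mol.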